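Which ring of atoms carries the bond changes in `CN(C)C(=O)[CH:1]=[N+:3]=[N-:4].FC(F)(F)[C:6]#[CH:7]>>CN(C)C(=O)[C@H:1]1[N:3]=[N:4][CH:7]=[C:6]1C(F)(F)F`?

The step drawn here, read from left to right, is a 1,3-dipolar cycloaddition of a diazo compound to an alkyne.

At the saddle point the reacting atoms form a ring of five: C1, N3, N4, C7 and C6, with C6 joined back to C1. Three of these atoms, C1, N3 and N4, come from the diazo compound `CN(C)C(=O)C=[N+]=[N-]`, and the other two, C6 and C7, come from the alkyne `C#CC(F)(F)F`.

Take the diazo compound. C1 carries one hydrogen and a dimethylamide group, whose carbonyl carbon is bonded directly to C1 and whose amide nitrogen bears two methyl groups. C1 is joined by a double bond to N3, and N3 by a double bond to N4, the end atom of the chain. As drawn, N3 has a formal positive charge and N4 a formal negative charge.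

The alkyne has a triple bond between C6 and C7. C6 bears a trifluoromethyl group, and C7 bears one hydrogen.

Two bonds form, and each joins one molecule to the other. C1-C6 forms between the diazo carbon and the alkyne carbon with the trifluoromethyl group. N4-C7 forms between the end nitrogen and the alkyne carbon with the hydrogen. C1-N3 drops to a single bond. C6-C7 drops to a double bond.

What is new in the product is a five-membered ring of three carbons and two nitrogens, closed by those two new bonds and free of formal charges. C1 is now a stereocentre, drawn in one configuration, with four single bonds: to its hydrogen, the dimethylamide group, N3 and C6.

In this class two molecules meet at the saddle point; level, geometries and harmonic frequencies: B3LYP-D3(BJ)/def2-SVP; ideal gases, 298.15 K, 1 atm each; barriers count from the separated molecules. Added here are the changes in zero-point energy and thermal enthalpy and the entropy term, which is minus the temperature times the change in entropy. The barrier goes from 8.3 kcal/mol in electronic energy to 21.8 kcal/mol in free energy: by +13.5 kcal/mol. By itself the entropy term is +12.9 kcal/mol: two molecules that moved freely are one unit at the saddle point, and that motion is now vibration. 227 reactions of the class are counted: their median correction is +12.8 kcal/mol, and four of five run from +11.6 kcal/mol to +14.4 kcal/mol; here it lies inside that range. Among these reactions a correction of +12.8 kcal/mol brought the electronic barrier to the one in free energy, within a margin of 1.6 kcal/mol, in at least four cases in five. Here: 8.3 kcal/mol plus 12.8 kcal/mol makes 21.1 kcal/mol, against 21.8 kcal/mol computed: 0.7 kcal/mol apart, inside the margin.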